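`COC(=O)[C:5](C#N)=[N+:4]=[N-:2].Br[C:7]#[CH:1]`

The diazo carbon C5 of `COC(=O)[C:5](C#N)=[N+:4]=[N-:2]` bears a methyl ester group and a cyano group, and it is bonded to the chain of N4 and N2, with a formal plus charge on N4 and a formal minus charge on N2. The other molecule, `[CH:1]#[C:7]Br`, is an alkyne with a bromine on C7 and a hydrogen on C1. The labelled step is `COC(=O)[C:5](C#N)=[N+:4]=[N-:2].Br[C:7]#[CH:1]>>COC(=O)[C@@:5]1(C#N)[N:4]=[N:2][C:7](Br)=[CH:1]1`. The step drawn here, read from left to right, is a 1,3-dipolar cycloaddition of a diazo compound to an alkyne. The product `COC(=O)[C@:5]1(C#N)[CH:1]=[C:7](Br)[N:2]=[N:4]1` is a single molecule with a five-membered ring of C5, N4, N2, C7 and C1, and it carries no formal charges. Two bonds form: C5-C1 joins the diazo carbon to the alkyne carbon that bears hydrogen, and N2-C7 joins the end nitrogen to the alkyne carbon that bears bromine. No bond between two atoms of the reactants is lost. C5-N4, double in the diazo compound, drops to a single bond. C1-C7, a triple bond in the alkyne, is a double bond in the product. C5 ends up with four different neighbours, the ester carbon, the cyano carbon, N4 and C1, and the product is drawn as one mirror form. The comparison is of electronic energies in the gas phase; a reaction energy is the difference between the separate, relaxed molecules of the two sides; the geometries come from B3LYP-D3(BJ)/def2-SVP and stay the same at both levels. This step's reaction energy reads -35.0 kcal/mol at B3LYP/def2-SVP and -41.6 kcal/mol at B3LYP-D3(BJ)/def2-SVP; that is a shift of -6.6 kcal/mol. Among the 479 steps counted for this class, the median shift is -7.3 kcal/mol, with eight of ten between -9.5 kcal/mol and -5.5 kcal/mol; this step, one of those counted, lies inside that span. As to a further step of the class, take 7.3 kcal/mol off the value at B3LYP/def2-SVP, and the result estimates its reaction energy at B3LYP-D3(BJ)/def2-SVP, give or take 2.2 kcal/mol (how far the span above reaches from its median); what the margin covers is the shift's spread among the counted steps, not the error of either level. On this step: -35.0 kcal/mol less 7.3 kcal/mol gives -42.3 kcal/mol; at B3LYP-D3(BJ)/def2-SVP the calculation gives -41.6 kcal/mol; the difference, 0.7 kcal/mol, is inside the margin.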